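Which bonds form and which break, counted off the drawings and taken on nobody's word? The first reaction is drawn as `C=[CH:9][NH:1][C:12](=O)[NH:7]C>>C=[CH:9][NH:7]C.O=[C:12]=[NH:1]`. One bond forms in it, N7-C9, and two break, N1-C9 and N7-C12. N1-C12 rises to a double bond, and the drawing shows just that: a single bond in the starting molecule, a double bond in the product. The second reaction is drawn as `[H]/N=[C:10](/[N:2]=[CH:3]/N)[C:5](=C)O>>N=[C:10]=[N:2][C-:3]=[NH2+].C=[CH:5]O`. One bond forms here, C5-H3, and two break, C3-H3 and C10-C5. C3-N2 drops to a single bond, C10-N2 and the bond from C3 to its amino nitrogen each rise to a double bond, and these changes stand in the drawing too.

Those are the claims; now check them atom by atom. The starting molecule of the first reaction, `C=[CH:9][NH:1][C:12](=O)[NH:7]C`, is a urea. Its carbonyl carbon is C12, which holds the oxygen and two nitrogens, N1 and N7. N1 bears a hydrogen and a vinyl group, attached through C9, the carbon next to the methylene end. N7 bears a hydrogen and a methyl group. Read along the bonds that change, and the vinyl group passes from N1 to N7, with C9 still its point of attachment. N7 gives up C12 in the same step. N1 keeps C12 and its own hydrogen, and the oxygen stays on C12 throughout. Where there was one molecule there are now two. One is `C=[CH:9][NH:7]C`, an enamine: N7 carries the vinyl group, the methyl group and its hydrogen. The other is `O=[C:12]=[NH:1]`, isocyanic acid, with C12 doubly bonded to N1 and to the oxygen. Does any hydrogen change its partner in this drawing? The count says none: the hydrogens on the methylene end, on C9, on N1, on N7 and on the methyl group all stay where they are. The reacting atoms are N1, C9, N7 and C12, and at the transition state they form a ring of four atoms. Its four sides are the four bonds named above.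

The starting molecule of the second reaction, `[H]/N=[C:10](/[N:2]=[CH:3]/N)[C:5](=C)O`, has no ring and no carbonyl group. Its chain runs from an amino group through C3, N2 and C10 to C5. C3 bears the amino group and H3 and is doubly bonded to N2. N2 is singly bonded to C10. C10 bears an imine group, a double bond to a nitrogen with one hydrogen, and it is singly bonded to C5. C5 bears a hydroxyl group and a double bond to a methylene end. That end of the molecule is an enol. Along the bonds that change here, H3 crosses from C3 to C5 and the chain is cut between C10 and C5. One product is `C=[CH:5]O`, vinyl alcohol: C5 keeps its hydroxyl group and its methylene end and holds the former H3 in place of C10. The other product is `N=[C:10]=[N:2][C-:3]=[NH2+]`. In it C10 is doubly bonded to N2 and to the nitrogen of the old imine group. C3 carries a formal negative charge, and its nitrogen, with two hydrogens, carries a formal positive charge. The remaining hydrogens, on the old imine nitrogen, the amino group, the hydroxyl group and the methylene end, stay where they are. The reacting atoms are C3, N2, C10, C5 and H3, and at the transition state they form a ring of five atoms, with a hydrogen among them. Its five sides are the five bonds named above that join these atoms to one another.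

Where are the two alike, on the evidence of the drawings alone? Each starts from one uncharged molecule without a ring and ends as two molecules. Each ends with a carbon that carries two double bonds. In the urea's products that carbon is C12, between oxygen and nitrogen. In the second reaction it is C10, between two nitrogens. Where do they part? The atom that changes partners in the urea is C9, a carbon of the vinyl group, passing from one nitrogen to another. The atom that changes partners in the second reaction is H3, passing from one carbon to another. The ring of reacting atoms holds carbon and nitrogen alone in the urea, and carbon, nitrogen and hydrogen in the second reaction. Formal charges appear on one right-hand side alone, that of the second reaction.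

Set side by side, in the second reaction a hydrogen is among the atoms whose bonds form or break, in the first reaction none is; both start from one molecule and end as more than one; the two are paired because their electronic barriers lie within 5.0 kcal/mol, their heavy atoms within three, they share no molecule and are not of one class. Every labelled atom of both drawings has now been placed.

Each barrier is counted from the minimum at the reactant end of the path; all stand at ωB97M-V/def2-TZVP on geometries from B3LYP-D3(BJ)/def2-SVP in the gas phase. A frequency calculation at B3LYP-D3(BJ)/def2-SVP gives the zero-point and thermal terms; the temperature is 298.15 K.

The first reaction's barrier in kcal/mol: electronic energy 68.3; with zero-point energy 66.3; enthalpy 65.9; free energy (harmonic, 1 atm) 67.2; free energy (low modes after Grimme, 1 M) 67.0.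

The barrier of the second reaction, kind by kind, in kcal/mol: 71.8 (electronic energy), 67.3 (with zero-point energy), 67.2 (enthalpy), 67.5 (free energy, harmonic, 1 atm), 67.5 (free energy, low modes after Grimme, 1 M).

Each drawing has one molecule to the left of its arrow and two to the right. A move of the standard state from 1 atm to 1 M changes neither free-energy barrier: one species goes in and one saddle point comes out in each reaction. The low modes' treatment after Grimme moves the first reaction's barrier by -0.2 and the second's by 0.0 kcal/mol in the last step, apart from the standard state.

The second reaction's barrier is the higher by 3.5 kcal/mol in electronic energy; in free energy (low modes after Grimme, 1 M) no more than 1.0 kcal/mol lies between the two. Zero-point energy changes the first reaction's barrier less the second's by +2.5, the step to enthalpy by -0.3, the step to free energy by +1.0 and the last step by -0.2 kcal/mol: +3.0 kcal/mol in all, from -3.5 kcal/mol in electronic energy to -0.5 kcal/mol in free energy (low modes after Grimme, 1 M); a plus raises the first reaction's barrier against the second's. Of the four steps zero-point energy moves the gap most; among pairs of this kind (a hydrogen at the changing bonds in one reaction alone; both from one molecule to more than one) drawn as this one is, computed alike, in which one step leads at all, it is that step in 81 of every 100. Zero-point energy shifts the second reaction's barrier by -4.5 and the first reaction's by -2.0 kcal/mol; 2.5 kcal/mol lies between the two steps, and the lower one is the second reaction's.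

C3-H3 breaks in the second reaction, and in the drawing it sits at the end of the chain, on the carbon that also bears the amino group and the double bond to N2. The first reaction has eight modes above 2,500 cm-1 in the reactant and eight at the saddle point; the second has seven and six; in both the first count equals the number of bonds to hydrogen atoms; in the second reaction one bond to hydrogen breaks, C3-H3, and one such mode is missing at the saddle point; in the first reaction none breaks and none is missing.

Sort the stretches of the drawn bonds to hydrogen from everything else, and the first reaction's zero-point step has -0.2 from the modes above 2,500 cm-1 and -1.8 kcal/mol from all other modes together, the second's -4.6 and +0.1 kcal/mol: the part of the modes above 2,500 cm-1 is the lower in the second reaction, by 4.4 kcal/mol.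

Of the two drawings, the second reaction's alone moves a hydrogen, H3, from C3 to C5. As in 82 of 100 pairs of this kind, the reaction with a hydrogen among the atoms whose bonds form or break has the lower zero-point step; this share is counted over all pairs of the kind, and asks only which zero-point step is the lower. In the second reaction one stretch of a bond to hydrogen, a mode above 2,500 cm-1, is there in the reactant and not at the saddle point: that of the bond that breaks; its zero-point energy comes off the barrier; the modes above 2,500 cm-1 put 4.4 kcal/mol between the two zero-point steps, and all other modes together take back 1.9 kcal/mol of it.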